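The question is what happens to the ring-forming step of an aldehyde with the nitro-substituted diene `C=C/C=C/[N+](=O)[O-]` when the dimethylcarbamoyl group of the aldehyde is replaced by a 3-pyridyl group.

In `O=[N+]([O-])/[CH:4]=[CH:3]/[CH:7]=[CH2:9]` the nitro group sits on C4, at one end of the diene, and the other end, C9, is a methylene end. In `CN(C)C(=O)C[CH:1]=[O:8]` the aldehyde carbon C1 carries O8 and a methylene group, and that methylene carries the dimethylcarbamoyl group. In `c1cncc(C[CH:1]=[O:8])c1` the same methylene carries the 3-pyridyl group. The change therefore lies one atom beyond C1, on no atom that forms a bond, and C1 and O8 are drawn alike in both aldehydes.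

The step as drawn is `O=[N+]([O-])/[CH:4]=[CH:3]/[CH:7]=[CH2:9].CN(C)C(=O)C[CH:1]=[O:8]>>CN(C)C(=O)C[C@H:1]1[CH2:9][CH:7]=[CH:3][C@@H:4]([N+](=O)[O-])[O:8]1` for the dimethylcarbamoyl member and `O=[N+]([O-])/[CH:4]=[CH:3]/[CH:7]=[CH2:9].c1cncc(C[CH:1]=[O:8])c1>>O=[N+]([O-])[C@@H:4]1[CH:3]=[CH:7][CH2:9][C@H:1](Cc2cccnc2)[O:8]1` for the 3-pyridyl member. C9-C1 forms and C4-O8 forms, so a ring of six atoms closes. C1-O8, C9-C7 and C3-C4 each drop to a single bond, and C7-C3 rises to a double bond.

From these structures the forecaster reasoned that electrons would flow from the aldehyde into the diene. It reasoned that the barrier would depend mainly on how electron-rich the carbonyl was. The forecaster expected the amide carbonyl to pull on the aldehyde more strongly than the pyridyl ring would. It thought that this pull would raise the barrier, and it expected the amide and nitro groups to repel each other. The forecaster concluded that the 3-pyridyl member would have the lower barrier, and it guessed a margin for the gap.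

Unless the sentence names something else, read every energy as electronic energy at ωB97M-V/def2-TZVP on geometries from B3LYP-D3(BJ)/def2-SVP in the gas phase and every barrier as measured from the separated molecules. The blind forecast that the 3-pyridyl member would have the lower barrier does not hold: the barrier in electronic energy above the separated molecules at ωB97M-V/def2-TZVP//B3LYP-D3(BJ)/def2-SVP in the gas phase for the dimethylcarbamoyl member, 23.3 kcal/mol, is lower than that for the 3-pyridyl member, 26.3 kcal/mol. Concerning the margin, the blind forecast of 1.5 kcal/mol for the gap by which the 3-pyridyl member would lie below the other, both barriers taken in electronic energy above the separated molecules at ωB97M-V/def2-TZVP//B3LYP-D3(BJ)/def2-SVP in the gas phase, came out 4.5 kcal/mol too large. In the calculation, the barrier in electronic energy above the separated molecules at ωB97M-V/def2-TZVP//B3LYP-D3(BJ)/def2-SVP in the gas phase of the 3-pyridyl member lies 3.0 kcal/mol above that of the dimethylcarbamoyl member.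

Next come the transition states. Charges are IAO charges and bond orders are Wiberg bond orders in the IAO basis, at B3LYP-D3(BJ)/def2-SVP. The changed group stands next to C1. The bond to ask about is C9-C1, the one that carries C1 into the ring, and beside it C4-O8. C9-C1 is further along than C4-O8 at the transition state of the dimethylcarbamoyl member. How evenly the two forming bonds share the change is given by the synchronicity: the synchronicity at the transition state of the dimethylcarbamoyl member, 0.76, is smaller than that at the transition state of the 3-pyridyl member, 0.84. O8, the carbonyl oxygen that binds to C4, comes next: the charge on O8 at the transition state of the dimethylcarbamoyl member, -0.46 e, is more negative than that at the transition state of the 3-pyridyl member, -0.43 e. The two members are about the same in the mean share of their change in bond order that the two forming bonds have made, the charge on C9, the charge on C4 and the charge on C1, all at the transition state. The transition state is central in both members.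

The step ends in the ring `CN(C)C(=O)C[C@H:1]1[CH2:9][CH:7]=[CH:3][C@@H:4]([N+](=O)[O-])[O:8]1` for the dimethylcarbamoyl member and in `O=[N+]([O-])[C@@H:4]1[CH:3]=[CH:7][CH2:9][C@H:1](Cc2cccnc2)[O:8]1` for the 3-pyridyl member, each with the nitro group on C4 and the side chain on C1. As to where these products lie, the reaction energy in electronic energy between the separate, relaxed molecules of the two sides at ωB97M-V/def2-TZVP//B3LYP-D3(BJ)/def2-SVP in the gas phase for the 3-pyridyl member, -29.9 kcal/mol, is higher than that for the dimethylcarbamoyl member, -31.6 kcal/mol. Last, the barrier in electronic energy above the separated molecules at B3LYP-D3(BJ)/def2-SVP in the gas phase for the dimethylcarbamoyl member, 16.3 kcal/mol, is lower than that for the 3-pyridyl member, 21.2 kcal/mol.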